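The reaction as drawn is `C=C[N:2]=[N+:3]=[N-:5].Clc1cccc([C:9]#[CH:7])c1>>C=C[n:2]1[n:3][n:5][cH:7][c:9]1-c1cccc(Cl)c1`. The azide `C=C[N:2]=[N+:3]=[N-:5]` carries a vinyl group on N2, the alkyne `[CH:7]#[C:9]c1cccc(Cl)c1` carries a chlorophenyl ring on C9, and C7 bears a hydrogen. Two bonds form, N2-C9 and N5-C7. The other member, `CC[N:2]=[N+:3]=[N-:5]`, has an ethyl group on N2 in place of the vinyl group. The changed group therefore sits directly on an atom that gains a bond.

The forecaster reasoned that a vinyl group would conjugate with the azide pi system and stabilize the separated azide. It expected part of that stabilization to be lost in the transition structure. Conjugation should also spread the highest occupied orbital onto the vinyl carbons and weaken the frontier interaction with the alkyne. The forecaster thought that the ethyl azide would keep its full dipole character. The forecaster concluded that the ethyl member would have the lower barrier, and it guessed a figure for the gap.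

Unless something else is named, barriers are counted from the separated molecules and given in electronic energy, in the gas phase, at ωB97M-V/def2-TZVP//B3LYP-D3(BJ)/def2-SVP. The blind forecast that the ethyl member would have the lower barrier holds: the barrier in electronic energy above the separated molecules at ωB97M-V/def2-TZVP//B3LYP-D3(BJ)/def2-SVP in the gas phase for the ethyl member, 18.0 kcal/mol, is lower than that for the vinyl member, 19.8 kcal/mol. On the size of the gap, the blind forecast of 1.5 kcal/mol for the gap by which the ethyl member would lie below the other, both barriers taken in electronic energy above the separated molecules at ωB97M-V/def2-TZVP//B3LYP-D3(BJ)/def2-SVP in the gas phase, came out 0.3 kcal/mol too small, which counts as a hit. From one member to the other, the barrier in electronic energy above the separated molecules at ωB97M-V/def2-TZVP//B3LYP-D3(BJ)/def2-SVP in the gas phase of the ethyl member lies 1.8 kcal/mol below that of the vinyl member.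

The transition states remain to be read. The changed group stands on N2. The bond to ask about next is N2-C9, and here N2-C9 at the transition state of the ethyl member, 2.22 Å, is shorter than that bond at the transition state of the vinyl member, 2.26 Å. The other forming bond is N5-C7, at the terminal nitrogen of the azide. N2-C9 at the transition state of the vinyl member, 2.26 Å, is longer than N5-C7, 2.10 Å, and N2-C9 at the transition state of the ethyl member, 2.22 Å, is longer than N5-C7, 2.13 Å.

The bond orders are of Wiberg's kind, in the IAO basis, at B3LYP-D3(BJ)/def2-SVP. In these terms, N5-C7 and N2-C9 are about equally far along at the transition state of the ethyl member. How evenly the two forming bonds change is given by a synchronicity of 0.87 at the transition state of the vinyl member and a synchronicity of 0.92 at the transition state of the ethyl member. For the progress of the pair, the mean share of their change in bond order that the two forming bonds have made at the transition state of the vinyl member, 22%, and that at the transition state of the ethyl member, 22%, are about the same. Along the path, the transition state is early in both members.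

The step ends in the ring of the product, `C=Cn1nncc1-c1cccc(Cl)c1` for the vinyl member, and for the two ends of the step the reaction energy in electronic energy between the separate, relaxed molecules of the two sides at ωB97M-V/def2-TZVP//B3LYP-D3(BJ)/def2-SVP in the gas phase for the ethyl member, -74.6 kcal/mol, is lower than that for the vinyl member, -70.8 kcal/mol. Set beside the gap stands a second pair of barriers: the barrier in electronic energy above the separated molecules at B3LYP-D3(BJ)/def2-SVP in the gas phase for the vinyl member, 13.3 kcal/mol, and that for the ethyl member, 12.5 kcal/mol, are about the same.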